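`C1N[C:2]12C[O:3][CH2:11]2>>C1N[C@H:2]1C[O+:3]=[CH-:11]` is the first reaction, `N[c:6]1[cH:10][c:7](O)[nH][c:1]1O>>N[C:6]1=[CH:10][C:7]2(O)N[C:1]12O` the second reaction. Which of the two has the higher barrier, the opening of the spiro oxetane with its hydrogen shift or the closure of a bond across the substituted pyrrole, and is the gap between them the same in electronic energy and in free energy?

Start with the spiro compound, `C1N[C:2]12C[O:3][CH2:11]2`. Two rings share one carbon. One is a three-membered ring of two carbons and a nitrogen that bears a hydrogen, an aziridine. The other is a four-membered ring of three carbons and one oxygen, an oxetane. The shared carbon is C2, and it has no hydrogen of its own: its four bonds go to the aziridine methylene, the aziridine nitrogen and the two oxetane methylenes. O3 is the ring oxygen. C11 is the labelled oxetane methylene, bonded to C2 on one side and to O3 on the other, and H11 is one of its two hydrogens. The other oxetane methylene carries no label and keeps its bonds.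

What changes. C2-C11 breaks. With it the oxetane ring is open. C11-H11 breaks and C2-H11 forms: the hydrogen goes from the carbon next to oxygen to the former spiro carbon. C11-O3 rises to a double bond. The product is `C1N[C@H:2]1C[O+:3]=[CH-:11]`. The aziridine is still there, untouched. C2 is now a ring carbon with one hydrogen and a side chain, and the drawing marks it as a stereocentre. The side chain runs from C2 through the unlabelled methylene to O3, and O3 is doubly bonded to C11, which is left with a single hydrogen. The drawing puts a formal positive charge on O3 and a formal negative charge on C11; the starting drawing had no formal charges at all. Two bonds break, one forms, and a bicyclic drawing ends as a monocyclic one with a charge-separated end group.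

Now the other molecule, `N[c:6]1[cH:10][c:7](O)[nH][c:1]1O`. It is a pyrrole, a five-membered ring of four carbons and one nitrogen. The ring nitrogen bears a hydrogen. C1 and C7 are the two carbons next to the nitrogen, and each bears a hydroxyl group. C6, next to C1, bears an amino group. C10, between C6 and C7, has the one hydrogen that sits on a ring carbon.

What changes here. C1-C7 forms, a bond straight across the ring between the two carbons that flank the nitrogen. No bond breaks. The product is `N[C:6]1=[CH:10][C:7]2(O)N[C:1]12O`. The new bond divides the old ring into two fused rings, a three-membered one and a four-membered one. C1, C7 and the nitrogen make up the aziridine part; C1, C6, C10 and C7 make up the carbon ring. The drawing of the product has one double bond, between C6 and C10, and single bonds from C1 to C6 and from C7 to C10. C1 and C7 each have four single bonds now: to a hydroxyl oxygen, to the nitrogen, to each other and to a ring carbon. All substituents are where they were, and every hydrogen stays on the atom it started on.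

Alike, read off the drawings: each contains nitrogen and oxygen, and each product holds an aziridine ring with a hydrogen on nitrogen. Different: the spiro compound is saturated and the pyrrole is not; one reaction opens a ring and the other closes one; one product is drawn with formal charges and the other without; the spiro compound has one hydrogen on a heteroatom, the pyrrole has five; and a hydrogen changes its partner in the oxetane opening while all hydrogens in the pyrrole closure stay put.

Reading the two lists of changing bonds side by side: in the first reaction a hydrogen is among the atoms whose bonds form or break, in the second reaction none is; both start from one molecule and end as one. All barriers here stand at ωB97M-V/def2-TZVP on geometries from B3LYP-D3(BJ)/def2-SVP in the gas phase; each barrier is counted from the minimum at the reactant end of the path. Zero-point and thermal terms come from a frequency calculation at B3LYP-D3(BJ)/def2-SVP, at 298.15 K. The first reaction's barrier in kcal/mol: electronic energy 86.7; with zero-point energy 82.5; enthalpy 82.6; free energy (harmonic, 1 atm) 82.5; free energy (low modes after Grimme, 1 M) 82.4. From electronic energy to free energy, the second reaction's barrier in kcal/mol reads 82.5 (electronic energy), 80.3 (zero-point energy added), 79.7 (enthalpy), 81.0 (free energy, harmonic, 1 atm), 81.0 (free energy, low modes after Grimme, 1 M). A move of the standard state from 1 atm to 1 M changes neither free-energy barrier: one species goes in and one saddle point comes out in each reaction. The low modes' treatment after Grimme moves the first reaction's barrier by about 0.0 and the second's by about +0.1 kcal/mol in the last step, apart from the standard state.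

Oxetane opening against pyrrole closure: the first reaction's barrier is the higher in both: by 4.2 kcal/mol in electronic energy and by 1.4 kcal/mol in free energy (low modes after Grimme, 1 M), a gap narrower by 2.8 kcal/mol. Next, hydrogen shift beside carbon-carbon closure: with zero-point energy the first reaction's barrier changes by -4.2 and the second reaction's by -2.2 kcal/mol: the lower step, by 2.0 kcal/mol, is the first reaction's. Counting bonds to hydrogen off the drawings gives seven for the spiro amine and six for the pyrrole, and the first reaction has seven modes above 2,500 cm-1 in the reactant and six at the saddle point; the second has six and six; in both the first count equals the number of bonds to hydrogen atoms; C11-H11, the one bond to hydrogen that breaks in the first reaction, stands beside one such mode that is missing at its saddle point; the second reaction has no bond to hydrogen that breaks and keeps every such mode. With C11-H11 marked as the bond to hydrogen that breaks, of the two zero-point steps the modes above 2,500 cm-1 give -4.6 in the first reaction and -0.8 kcal/mol in the second, 3.8 kcal/mol apart, the lower in the first reaction; all other modes together give +0.4 in the first and -1.4 kcal/mol in the second. For my pair, a hydrogen shift on one side and a change of the carbon skeleton on the other, the zero-point step is the lower where a hydrogen is among the atoms whose bonds form or break, as in 79 of 100 pairs of this kind. The modes above 2,500 cm-1 are the stretches of the bonds to hydrogen; in the first reaction the one such bond that breaks has no stretch of that kind at the saddle point: it has become the motion over the barrier, which carries no zero-point energy: so the first reaction's barrier with zero-point energy falls. Back at the oxetane opening, where a hydrogen goes from one carbon to another, the first reaction's zero-point step, -4.2 kcal/mol, lies between the first and the last tenth of the 830 reactions from one molecule, where a hydrogen goes from carbon to carbon: median -3.7, first and last tenth -5.2 and -2.7 kcal/mol. For the pyrrole closure, where ring carbons alone change partners, among the 5,257 reactions from one molecule with no hydrogen among the atoms whose bonds form or break the zero-point step has a median of -1.9 and its first and last tenth at -3.3 and -0.8 kcal/mol: the second reaction's, -2.2 kcal/mol, lies between these two tenths.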